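Bonds to make and break in `C[C:5](N)(N)[CH:9]=[O:4]>>[O+:4]#[C-:9].C[CH:5](N)N`: C5-H9 forms, C9-H9 breaks, C5-C9 breaks. That makes one bond made and two broken. C9-O4 is drawn double in the reactant and triple in the product. I read the atoms off the drawing. C5 carries a methyl group and two amino groups, and it is joined to C9, which holds H9 and O4. H9 has to pass from C9 to C5. C9 then leaves with O4 alone, as a separate two-atom molecule. C5 keeps its methyl group and both amino groups, and in the drawing of the product H9 stands where C9 stood.

I need the geometries next. The saddle point and the minima on both sides were optimised at B3LYP-D3(BJ)/def2-SVP, and every other level here is a single point on those geometries. At the saddle point, three of the four named atoms form a ring, and a bond that changes lies outside it. Now I have three questions. How high is the barrier at the geometry's own level? What do the other levels give for this same saddle point? How far does each of them stand from the geometry's own level? I take them in that order.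

I fix my convention before any number: barriers are counted from the minimum at the reactant end of the path; unless something else is named they are given in electronic energy, in the gas phase, at B3LYP-D3(BJ)/def2-SVP. The step costs a barrier in electronic energy above the minimum at the reactant end of the path at B3LYP-D3(BJ)/def2-SVP in the gas phase that comes to 78.3 kcal/mol. I keep the geometries and turn to the next level on my list, which gives a barrier in electronic energy above the minimum at the reactant end of the path at B3LYP/def2-SVP//B3LYP-D3(BJ)/def2-SVP in the gas phase that comes to 78.6 kcal/mol. The last level on my list gives a barrier in electronic energy above the minimum at the reactant end of the path at ωB97M-V/def2-TZVP//B3LYP-D3(BJ)/def2-SVP in the gas phase that comes to 83.2 kcal/mol.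

I turn to the two ends of the path. I take the levels in the same order. I write down a 6.9 kcal/mol reaction energy in electronic energy between the minima at the two ends of the path at B3LYP-D3(BJ)/def2-SVP in the gas phase. Then I note a 5.3 kcal/mol reaction energy in electronic energy between the minima at the two ends of the path at B3LYP/def2-SVP//B3LYP-D3(BJ)/def2-SVP in the gas phase. I close this list with a 1.7 kcal/mol reaction energy in electronic energy between the minima at the two ends of the path at ωB97M-V/def2-TZVP//B3LYP-D3(BJ)/def2-SVP in the gas phase.

Now the third question, level by level. Set against B3LYP-D3(BJ)/def2-SVP, B3LYP/def2-SVP//B3LYP-D3(BJ)/def2-SVP moves the barrier, counted from the minimum at the reactant end of the path, by 0.2 kcal/mol, which counts as about the same, both in electronic energy in the gas phase. I go on to the remaining level: set against B3LYP-D3(BJ)/def2-SVP, ωB97M-V/def2-TZVP//B3LYP-D3(BJ)/def2-SVP raises the barrier, counted from the minimum at the reactant end of the path, by 4.9 kcal/mol, both in electronic energy in the gas phase.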